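`CC(C)[C@:2]1([Se@:9](C)=[O:1])CCC[CH2:5]1`

Let me read the drawing. C2 is a ring carbon with no hydrogen on it. It carries an isopropyl group and Se9. Se9 carries a methyl group and a doubly bound oxygen, O1. C5 is the ring neighbour of C2, and H5 sits on C5. The ring has five carbons. The chain from O1 to H5 runs through Se9, C2 and C5. Here is the step as drawn: `CC(C)[C@:2]1([Se@:9](C)=[O:1])CCC[CH2:5]1>>CC(C)[C:2]1=[CH:5]CCC1.C[Se:9][OH:1]`. The step drawn here, read from left to right, is a selenoxide syn elimination.

Now I list the bonds. H5-O1 forms. H5-C5 breaks. C2-Se9 breaks. C5-C2 rises to a double bond. That makes one bond forming and two breaking. On the right I count two products: the five-membered ring with its double bond, still holding the isopropyl group on C2, and a small selenium species holding Se9, O1 and H5. The methyl group stays on Se9.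

Before any number, I fix my terms. Here the level is B3LYP-D3(BJ)/def2-SVP in the gas phase, energies are told in electronic energy and a barrier is measured from the minimum at the reactant end of the path, save where something else is named. By bond order is meant the Wiberg bond order in the IAO basis.

I begin near the reactant end and watch H5-O1, H5-C5 and C2-Se9. In the calculation, once 3% of the stretch of the path in which the bonds change lies behind, the electronic energy at B3LYP-D3(BJ)/def2-SVP in the gas phase has come to 2.9 kcal/mol above the minimum at the reactant end of the path; H5-O1 measures 1.99 Å (bond order 0.06), H5-C5 measures 1.11 Å (0.89), C2-Se9 measures 2.19 Å (0.72).

Where does the transition state lie? 58% of the stretch of the path in which the bonds change lies before the transition state.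

I stay at that point and read the same three bonds, H5-O1, H5-C5 and C2-Se9. Once 58% of the stretch of the path in which the bonds change lies behind, the electronic energy at B3LYP-D3(BJ)/def2-SVP in the gas phase has come to 13.3 kcal/mol above the minimum at the reactant end of the path; H5-O1 measures 1.36 Å (bond order 0.34), H5-C5 measures 1.27 Å (0.55), C2-Se9 measures 2.63 Å (0.38).

The path goes on beyond the point at 58% of that stretch: the energy there is still 25.2 kcal/mol above the minimum at the product end of the path. The step has a reaction energy that comes to -11.9 kcal/mol in electronic energy between the minima at the two ends of the path at B3LYP-D3(BJ)/def2-SVP in the gas phase.

How high is the climb from the reactant end? The calculation finds a 13.3 kcal/mol barrier in electronic energy above the minimum at the reactant end of the path at B3LYP-D3(BJ)/def2-SVP in the gas phase. It also gives a 21.9 kcal/mol barrier in electronic energy above the minimum at the reactant end of the path at ωB97M-V/def2-TZVP//B3LYP-D3(BJ)/def2-SVP in the gas phase.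

Now the hydrogen. H5 is the atom that changes partners, from C5 to O1, and I take its two bonds as a pair.

Do H5-C5 and H5-O1 change together or one after the other? Along the path H5-C5 and H5-O1 change together.

At the transition state, which of H5-C5 and H5-O1 has come further? At the transition state, H5-C5 and H5-O1 are about equally far along.

Where on the stretch does each of these two reach the midpoint of its change? H5-O1 reaches half of its change at 60% of the stretch of the path in which the bonds change, and H5-C5 reaches half of its change at 60% of that stretch.

And where does C2-Se9 reach its midpoint? C2-Se9 reaches half of its change at 57% of that stretch.

The path has a single stage.

How far have the three forming and breaking bonds come at the transition state? The three forming and breaking bonds have made 45% of their change in bond order at the transition state, on average: by that measure (under 40% early, over 60% late) it is central; where it lies on the way, in per cent of the stretch, is another measure.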